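`Cl[C:5]#[N+:1][O-:8].C[C:3](C)=[CH2:2]`

How high is the barrier when this nitrile oxide meets this alkene, and how far does that figure depend on where it is quoted?

Let's take it from the ring of five reacting atoms at the saddle point, C5, N1, O8, C3 and C2, which carry their labels in this reaction: `Cl[C:5]#[N+:1][O-:8].C[C:3](C)=[CH2:2]>>C[C:3]1(C)[O:8][N:1]=[C:5](Cl)[CH2:2]1`. On the left stands the nitrile oxide `Cl[C:5]#[N+:1][O-:8]`. Its chain runs from the chlorine to C5, then by a triple bond to N1, then on to O8. N1 carries a formal plus charge and O8 a formal minus charge, so the molecule is neutral overall while its drawing holds two opposite charges. Its partner is the alkene `C[C:3](C)=[CH2:2]`, with a double bond between the methylene end C2 and C3, and C3 bears two methyl groups.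

Now walk around the product `C[C:3]1(C)[O:8][N:1]=[C:5](Cl)[CH2:2]1` atom by atom. C3 keeps its two methyl groups and is bonded to O8. O8 is bonded to N1, N1 is joined by a double bond to C5, C5 keeps its chlorine and is bonded to C2, and C2 links back to C3. That walk passes five atoms, so the product is a five-membered ring, holding both ends of the alkene and all three atoms of the chain from C5 to O8. The orientation can be read off as well: O8 ends up on C3, the carbon with the two methyl groups, and C5 ends up on C2, the methylene end.

Two bonds form, C5-C2 and O8-C3. C5-N1 drops to a double bond and C2-C3 drops to a single bond. O8-N1 is drawn single on both sides of the arrow, and the formal charges on N1 and O8 are gone from the drawing of the product. Each of these bonds joins two neighbours in the ring of reacting atoms at the saddle point, and the chlorine and the methyl groups stand outside it. How much energy does the path need to reach that saddle point?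

Energies are electronic, at B3LYP-D3(BJ)/def2-SVP; the barrier is counted from the complex of the two partners; each number in a solvent rests on single points at the gas-phase geometries and is set against the gas phase; 0.5 kcal/mol or less counts as about the same. The calculation finds a barrier of 9.8 kcal/mol in the gas phase. In acetonitrile the conductor-like model raises the barrier by 0.6 kcal/mol and SMD leaves it unchanged to the tenth of a kcal/mol: the second counts as about the same as in the gas phase. In toluene the conductor-like model raises the barrier by 0.3 kcal/mol and SMD leaves it unchanged to the tenth of a kcal/mol: both count as about the same as in the gas phase. Between the two solvents in the conductor-like model the barrier differs by 0.3 kcal/mol, which counts as about the same. The charges are IAO charges. The labelled atoms are C5, N1 and O8 of the nitrile oxide and C2 and C3 of the alkene, and at them the bonds C5-C2 and O8-C3 form, C5-N1 drops to a double bond and C2-C3 drops to a single bond. Signs aside, the labelled atoms bear 0.13 e less charge at the transition state than at the reactant end of the path. Take 100 steps computed alike whose labelled atoms bear over 0.10 e less charge, signs aside, at the transition state: acetonitrile in the conductor-like model lowers the barrier in 31 of them, leaves it about the same in 37 and raises it in 32; this step is among the 32 with the higher barrier; in SMD acetonitrile leaves this step's barrier about the same.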